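Read the left side first: `C[Se@@:4]([CH2:5][C:6]([N+](=O)[O-])=[CH2:8])=[O:9]` is an allylic selenoxide in which Se4 bears a methyl group, O9 and the methylene carbon C5, while C6 next door bears a nitro group and a double bond to the methylene end C8. The right side is `C[Se:4][O:9][CH2:8][C:6]([N+](=O)[O-])=[CH2:5]`, an open chain with the run of atoms Se4, O9, C8, C6, C5. The step drawn here, read from left to right, is a [2,3]-sigmatropic rearrangement of an allylic sulfoxide or selenoxide (the Mislow-Evans type). On the product side the C8-O9 bond is new, and C8 carries oxygen. The C5-Se4 bond is gone, which leaves Se4 with two neighbours, the methyl carbon and O9. Se4 is a stereocentre as drawn on the left and carries no stereo mark on the right. The Se4-O9 bond drops to a single bond. C6-C5 rises to a double bond, and C8-C6 drops to a single bond, so C5 is the methylene end in the product. Both levels are run on one set of geometries, from B3LYP-D3(BJ)/def2-SVP; the energies are electronic, in the gas phase; each reaction energy is taken between the reactant and the product, each at its lowest located minimum. For this step the calculation gives a reaction energy of -17.5 kcal/mol at B3LYP-D3(BJ)/def2-SVP and of -13.9 kcal/mol at ωB97M-V/def2-TZVP; that is a shift of +3.6 kcal/mol. Among the 139 steps counted for this class, the median shift is +8.8 kcal/mol, with eight of ten between +2.1 kcal/mol and +10.7 kcal/mol; this step, one of those counted, lies inside that span. As to a further step of the class, add 8.8 kcal/mol to its reaction energy at B3LYP-D3(BJ)/def2-SVP to estimate the one at ωB97M-V/def2-TZVP, give or take 6.7 kcal/mol (how far the span above reaches from its median); the margin is on the shift between the two levels alone, not on how accurate either level is. For this step the rule yields -17.5 kcal/mol plus 8.8 kcal/mol, that is -8.7 kcal/mol, against -13.9 kcal/mol at ωB97M-V/def2-TZVP; the difference, 5.2 kcal/mol, is inside the margin.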